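`FC(F)(F)c1ccc([N:1]=[N+:3]=[N-:6])cc1.N#CC[CH:9]=[CH2:5]>>N#CC[C@H:9]1[N:6]=[N:3][N:1](c2ccc(C(F)(F)F)cc2)[CH2:5]1`

`FC(F)(F)c1ccc([N:1]=[N+:3]=[N-:6])cc1.C=CC[CH:9]=[CH2:5]>>C=CC[C@H:9]1[N:6]=[N:3][N:1](c2ccc(C(F)(F)F)cc2)[CH2:5]1`

As drawn, from left to right, either reaction is a 1,3-dipolar cycloaddition of an azide to an alkene.

The single change between the two structures is the group on C9: a cyanomethyl group in the cyanomethyl member and an allyl group in the allyl member. Both groups reach C9 through a methylene carbon. The cyanomethyl group ends in a cyano group, and the allyl group ends in a carbon-carbon double bond that stays untouched in the drawn product.

The azide is the same in both reactions. It is an aryl azide with a benzene ring on N1 and a trifluoromethyl group at the para position of that ring. N3 is the central nitrogen of the azide chain, and N6 is its terminal nitrogen. The other partner in each reaction is a terminal alkene, with C5 as its methylene end and C9 as the alkene carbon that carries the changed group.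

Two bonds form, N1-C5 and N6-C9. C5-C9 drops to a single bond, and N1-N3 drops to a single bond. The changed group therefore stands directly on C9, an atom of the new bond N6-C9.

Each product is a triazoline, a ring of five atoms running N1, N3, N6, C9, C5. The aryl group stays on N1, C5 is a ring methylene, and C9 is a ring carbon that keeps the cyanomethyl or allyl group.

The zero of both barriers is the separated molecules; no structure is optimised anew for the other kind of energy: geometries and harmonic frequencies are those of B3LYP-D3(BJ)/def2-SVP; at 1.0 kcal/mol or less a gap counts as too close to call; the level B3LYP-D3(BJ)/def2-SVP and the gas phase apply to every barrier here; a free energy here means 298.15 K and an ideal gas at 1 atm for every molecule; two freely moving molecules have become one body at the saddle point, which trades translation and rotation for vibration, and the free energy counts this trade where the electronic energy does not.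

In electronic energy the calculation gives 12.0 kcal/mol for the cyanomethyl member and 11.7 kcal/mol for the allyl member; at 0.3 kcal/mol apart the two are too close to call.

In free energy, the cyanomethyl member has a barrier of 25.9 kcal/mol and the allyl member one of 24.7 kcal/mol, a gap of 1.2 kcal/mol with the allyl member as the lower.

Between electronic energy and free energy the two barriers move by +13.9 kcal/mol (the cyanomethyl member) and +13.0 kcal/mol (the allyl member); the allyl member's barrier less the cyanomethyl member's makes a gap of -0.3 kcal/mol before the change and of -1.2 kcal/mol after, a move of 0.9 kcal/mol.

With 490 pairs of 505 reactions of this class counted, the same change of the kind of energy moves a barrier by 13.8 kcal/mol in the median and a pair's gap by 0.5 kcal/mol, sizes without sign; eight of ten gaps move by 1.0 kcal/mol or less; where the gap is called in electronic energy, in 278 pairs, the order holds in free energy in 222, turns in none and is too close to call in 56; this pair is one of those counted.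

Turning to a further pair of the class, the gap in electronic energy carries over to free energy as it is, within 1.0 kcal/mol in eight cases of ten; the barriers themselves move at least twice as far: 13.8 kcal/mol in the median against 0.5 kcal/mol; these numbers are on the change of the kind of energy alone, not on how true the harmonic treatment is.

The gap of this pair moves by 0.9 kcal/mol, which lies within the 1.0 kcal/mol that covers eight cases of ten; the order of the two is too close to call in electronic energy and called in free energy, with the allyl member the lower.

How often such an estimate holds was counted on some computed cases of the class; for further cases it may hold less often.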